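The furan `CO[c:6]1[cH:2][cH:1]o[cH:9]1` carries a methoxy group on C6, one of its two inner ring carbons. C6 is bonded to C2 and to C9. C1 and C9 are the two ring carbons bonded to the ring oxygen, and each bears a hydrogen. C9 stands directly next to the methoxy-bearing carbon, while C2 lies between C1 and that carbon. The aldehyde `[O:7]=[CH:5]C(F)(F)F` has a trifluoromethyl group and a hydrogen on C5, and C5 is double-bonded to O7.

Which bonds can form? C1 and C9 are the two ends that take up C5 and O7, and there are two ways of pairing them. On the para paths, C1-C5 and C9-O7 form, as in `CO[c:6]1[cH:2][cH:1]o[cH:9]1.FC(F)(F)[CH:5]=[O:7]>>CO[C:6]1=[CH:2][C@H:1]2O[C@@H:9]1[O:7][C@@H:5]2C(F)(F)F`. On the meta paths, C9-C5 and C1-O7 form, as in `CO[c:6]1[cH:2][cH:1]o[cH:9]1.FC(F)(F)[CH:5]=[O:7]>>CO[C:6]1=[CH:2][C@H:1]2O[C@@H:9]1[C@H:5](C(F)(F)F)[O:7]2`. In every path C2-C6 rises to a double bond while C5-O7, C1-C2 and C6-C9 drop to single bonds, and the reacting atoms form a ring of six atoms at the transition state. Each pairing comes in an exo and an endo form. That makes four paths from the same two molecules: exo para, endo para, exo meta and endo meta.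

What would one expect from the structures alone? The forecaster reasoned that the methoxy group on C6 would push nucleophilic character onto the adjacent terminus C9. It reasoned that the electrophilic carbon C5 should bond to C9 and that O7 should close onto C1, the meta pairing. The forecaster expected that the para pairing would be mismatched at both partial bonds and would have the clearly higher barrier. The forecaster judged that keeping the trifluoromethyl group away from the furan framework should cost less than the endo placement, and that exo should lie below endo within each pair.

The level is ωB97M-V/def2-TZVP//B3LYP-D3(BJ)/def2-SVP in the gas phase and the energies are given in electronic energy, unless something else is named; a barrier is counted from the separated molecules. The blind forecast that the barriers would rise in the order the exo meta path, the endo meta path, the exo para path and the endo para path does not hold: in rising order of the barrier in electronic energy above the separated molecules at ωB97M-V/def2-TZVP//B3LYP-D3(BJ)/def2-SVP in the gas phase: the endo meta path, 8.5 kcal/mol; the exo meta path, 9.7 kcal/mol; the endo para path, 12.6 kcal/mol; the exo para path, 15.6 kcal/mol.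

What do the four transition states look like? The para pairing gives C1-C5 at 1.86 Å and C9-O7 at 2.08 Å at the transition state of the exo para path and C1-C5 at 1.87 Å and C9-O7 at 2.10 Å at the transition state of the endo para path. The meta pairing gives C9-C5 at 1.81 Å and C1-O7 at 2.16 Å at the transition state of the exo meta path and C9-C5 at 1.83 Å and C1-O7 at 2.12 Å at the transition state of the endo meta path.

How far has each bond come at these points? The bond orders are of Wiberg's kind, in the IAO basis, at B3LYP-D3(BJ)/def2-SVP. On the para side, C1-C5 has made 62% of its change in bond order at the transition state of the exo para path, and C9-O7 has made 36% of its change in bond order. Its endo counterpart has this: C1-C5 has made 61% of its change in bond order at the transition state of the endo para path, and C9-O7 has made 34% of its change in bond order. Set bond against bond, at the transition state of the exo para path, C9-O7 is less advanced than C1-C5, and at the transition state of the endo para path, C9-O7 is less advanced than C1-C5.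

The meta side comes next. Here C9-C5 has made 65% of its change in bond order at the transition state of the exo meta path, and C1-O7 has made 32% of its change in bond order. For the endo form, C9-C5 has made 65% of its change in bond order at the transition state of the endo meta path, and C1-O7 has made 33% of its change in bond order. Bond against bond once again, C9-C5 is further along than C1-O7 at the transition state of the exo meta path, and at the transition state of the endo meta path, C9-C5 is further along than C1-O7. The transition state is central in all four paths.

Where does that leave the two forms of the meta pairing? In the calculation, the barrier in electronic energy above the separated molecules at ωB97M-V/def2-TZVP//B3LYP-D3(BJ)/def2-SVP in the gas phase of the endo meta path lies 1.2 kcal/mol below that of the exo meta path. The endo meta path is favoured over the exo meta path, of the paths computed.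

The para pairing can be set beside the same path. Against its endo form, the barrier in electronic energy above the separated molecules at ωB97M-V/def2-TZVP//B3LYP-D3(BJ)/def2-SVP in the gas phase of the endo meta path lies 4.1 kcal/mol below that of the endo para path. Against its exo form, the barrier in electronic energy above the separated molecules at ωB97M-V/def2-TZVP//B3LYP-D3(BJ)/def2-SVP in the gas phase of the endo meta path lies 7.1 kcal/mol below that of the exo para path. Across all four paths the barriers span a range of 7.1 kcal/mol between the lowest and the highest value of the barrier in electronic energy above the separated molecules at ωB97M-V/def2-TZVP//B3LYP-D3(BJ)/def2-SVP in the gas phase in the series.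

Now the four products. In rising order of the reaction energy in electronic energy between the separate, relaxed molecules of the two sides at ωB97M-V/def2-TZVP//B3LYP-D3(BJ)/def2-SVP in the gas phase: the endo meta path, -12.2 kcal/mol, and the exo meta path, -12.2 kcal/mol, and the exo para path, -12.0 kcal/mol, and the endo para path, -11.5 kcal/mol, about the same.

A second set of barriers goes with the geometries themselves. For the para pairing it has a barrier of 13.1 kcal/mol in electronic energy above the separated molecules at B3LYP-D3(BJ)/def2-SVP in the gas phase on the exo para path and a barrier of 9.7 kcal/mol in electronic energy above the separated molecules at B3LYP-D3(BJ)/def2-SVP in the gas phase on the endo para path. For the meta pairing it has a barrier of 7.8 kcal/mol in electronic energy above the separated molecules at B3LYP-D3(BJ)/def2-SVP in the gas phase on the exo meta path and a barrier of 5.8 kcal/mol in electronic energy above the separated molecules at B3LYP-D3(BJ)/def2-SVP in the gas phase on the endo meta path.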